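Take the step `C[O:8][CH2:4][C@@H:6](O)[N:2](C)N>>C[O:8][C@@H:6](O)[CH2:4][N:2](C)N`. The forecaster thought of an exchange. It pictured O8 and N2 trading places on the neighbouring carbons C4 and C6 in one event.

The drawn structures fix what has to change. In the reactant, C4 carries the methoxy oxygen O8, and C6 carries the hydroxyl group and N2. In the product, O8 stands on C6 and N2 stands on C4. C4-O8 and C6-N2 break, C4-N2 and C6-O8 form, and the reacting atoms make a ring of four atoms at the transition state.

What should such a move cost? The forecaster judged it orbitally demanding. It reasoned that two sigma bonds must break and two must form across a narrow ring with poor overlap. The forecaster expected lone-pair donation from the hydroxyl oxygen to stabilise the partial positive charge developing at C6. That donation should lower the barrier somewhat.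

Where should the transition state lie? The forecaster reasoned that the step would trade one carbon-oxygen bond for another of the same type and one carbon-nitrogen bond for another. The forecaster expected a step nearly thermoneutral in bond count and a central transition state. The forecaster expected C4-O8 and C6-O8 to be stretched nearly equally. The forming bond should be slightly the longer since O8 arrives at the more substituted carbon. Those thoughts would yield a single figure for the barrier and a single length for each of the two carbon-oxygen bonds.

What has to be known first is the height of the climb. Barriers are counted from the minimum at the reactant end of the path; unless something else is named they are given in electronic energy, in the gas phase, at B3LYP-D3(BJ)/def2-SVP. The calculation offers a barrier of 91.5 kcal/mol in electronic energy above the minimum at the reactant end of the path at M06-2X/def2-TZVP//B3LYP-D3(BJ)/def2-SVP in the gas phase. Beside it stands a barrier of 88.8 kcal/mol in electronic energy above the minimum at the reactant end of the path at ωB97M-V/def2-TZVP//B3LYP-D3(BJ)/def2-SVP in the gas phase. Under the convention just stated, the step costs a barrier of 85.4 kcal/mol in electronic energy above the minimum at the reactant end of the path at B3LYP-D3(BJ)/def2-SVP in the gas phase. The blind forecast of 47.0 kcal/mol for the barrier in electronic energy above the minimum at the reactant end of the path at B3LYP-D3(BJ)/def2-SVP in the gas phase was 38.4 kcal/mol too low.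

The next thing to ask is where O8 stands at the top of the climb. Its old bond starts as C4-O8 at 1.41 Å at the reactant end of the path. Next comes C4-O8 at 2.07 Å at the transition state, and the forecast of 2.05 Å for C4-O8 was 0.02 Å too short, which counts as a hit. Its new bond ends as C6-O8 at 1.41 Å at the product end of the path. From the other side comes C6-O8 at 2.25 Å at the transition state, and the forecast of 2.12 Å for C6-O8 was 0.13 Å too short, which counts as a hit.

What of the nitrogen side? The two ends of the path hold C6-N2 at 1.46 Å at the reactant end of the path and C4-N2 at 1.45 Å at the product end of the path. The optimised saddle point has C4-N2 at 1.74 Å at the transition state and C6-N2 at 1.82 Å.

Distances leave a question open: what do these contacts carry as bonds? For that, bond orders are Wiberg bond orders in the IAO basis and charges are IAO charges. The oxygen side carries C4-O8 with a bond order of 0.27 at the transition state and C6-O8 with a bond order of 0.15. The nitrogen side carries C4-N2 with a bond order of 0.59 and C6-N2 with a bond order of 0.49. The bond order of C4-O8 at the transition state, 0.27, is smaller than that of C6-N2, 0.49.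

The charge on the travelling oxygen deserves a look as well. The calculation has O8 with a charge of -0.39 e at the reactant end of the path and O8 with a charge of -0.67 e at the transition state.

How much of its journey has each bond made? C4-O8 has covered 75% of the way to its product bond order, and C6-O8 has covered 13% of the way to its product bond order. C4-N2 has covered 57% of the way to its product bond order, and C6-N2 has covered 51% of the way to its product bond order. Over the whole path, along the path the bonds change in one stage, and along the path C6-O8 lags behind C4-O8. The calculation assigns a synchronicity of 0.75 at the transition state. The four forming and breaking bonds have made 49% of their change in bond order on average at the transition state. The blind forecast that the transition state would be central holds: the transition state is central.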